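Look with me at which groups the drawing puts on and next to the reacting atoms: `C[C:5](=O)[O:2]/[C:1](C)=[CH:4]\[C:6](C)=[N:7]\C(F)(F)F>>C[C:5](=O)[N:7](C(F)(F)F)/[C:6](C)=[CH:4]\[C:1](C)=[O:2]`. The step drawn here, read from left to right, is a 1,5-shift of an acyl group from oxygen to nitrogen.

What is the molecule on the left? It is an enol ester of acetic acid: O2 bridges C1 and the acetyl carbon C5, and C1 is one end of a carbon-carbon double bond whose other end is C4. From C4 a single bond leads on to C6, and C6 is the carbon of an imine whose nitrogen, N7, carries a trifluoromethyl group. A methyl group sits on each of C1, C5 and C6, and C4 carries one hydrogen. Count along the chain from the atom that holds the acetyl group to the atom that receives it: O2, C1, C4, C6, N7, five atoms in all.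

And the molecule on the right? You have a ketone with O2 as its carbonyl oxygen, and at the other end of the chain an amide at N7, with C5 as its carbonyl carbon. Which bonds are new, and which are gone? N7-C5 forms, and O2-C5 breaks. What happens along the chain between them? C1-O2 rises to a double bond, C4-C1 drops to a single bond, C6-C4 rises to a double bond, and N7-C6 drops to a single bond.

Geometries, harmonic frequencies and energies are all computed at B3LYP-D3(BJ)/def2-SVP in the gas phase; the class is one in which one molecule becomes another; both reaction energies are taken between the reactant and the product, each at its lowest located minimum, the reactant side's energy being taken off the product side's. The electronic reaction energy of this step, -2.8 kcal/mol, becomes -2.9 kcal/mol with zero-point energy: the correction amounts to -0.1 kcal/mol. Zero-point energy is what vibrations hold even at absolute zero; as many molecules leave as entered, and what changes is how stiff the vibrations are. Over 14,077 computed steps of every class in which one molecule becomes another (up to 26 non-hydrogen atoms), 0.0 kcal/mol is the median correction, and from -0.9 kcal/mol to +1.8 kcal/mol lie four in five; where no class is known, nothing is added to the electronic reaction energy; keep a margin of 1.8 kcal/mol. Set apart as this class, 156 counted steps show a median correction of +0.8 kcal/mol, with +0.3 kcal/mol to +1.3 kcal/mol for four in five; the step told here stands under that range. With the class known, add 0.8 kcal/mol to a further step's electronic reaction energy to get the one with zero-point energy, with a margin of 0.5 kcal/mol, that range's farthest reach from its median; neither margin says how accurate a reaction energy is at this level: each measures the spread of the correction. On this step the coarser rule adds nothing: -2.8 kcal/mol against -2.9 kcal/mol computed, 0.1 kcal/mol apart, inside the coarser rule's margin of 1.8 kcal/mol. By the class's rule the estimate is -2.8 kcal/mol plus 0.8 kcal/mol, or -2.0 kcal/mol: a gap of 0.9 kcal/mol to the computed -2.9 kcal/mol, outside that rule's margin of 0.5 kcal/mol; of the two the rule by the count of molecules lands nearer.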